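Which bonds have to be made and broken in `C[C:7](/[CH:2]=[CH:9]/c1ccoc1)=[N+:8]=[N-:4]>>C[C:7]1=[CH:2][C@@H:9](c2ccoc2)[N:4]=[N:8]1`? C9-N4 forms. That is the one new bond as drawn, and no atom leaves the molecule. C2-C7 rises to a double bond. C9-C2 drops to a single bond. C7-N8 drops to a single bond. The step drawn here, read from left to right, is a 1,5-electrocyclisation of a vinyldiazo compound to a 3H-pyrazole.

I read the atoms once more. C7 carries the methyl group, and N8 stands between C7 and the terminal N4. C9 carries the furan ring. The reactant is an open chain with a positive charge on N8 and a negative charge on N4. The product carries neither charge. Its new ring has five atoms: C7, C2, C9, N4 and N8.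

So C9 has to reach the terminal nitrogen. Three things are open. How high is the saddle point of this closure? How far does that height depend on the level? Where do the two minima lie against each other?

I fix the structures now. The saddle point and the minima on both sides were optimised at B3LYP-D3(BJ)/def2-SVP. Every other level here is a single point on those geometries. Here the level is B3LYP-D3(BJ)/def2-SVP in the gas phase, energies are told in electronic energy and a barrier is measured from the minimum at the reactant end of the path, save where something else is named.

I begin with the geometry's own level. This closure has a barrier of 22.8 kcal/mol above the minimum at the reactant end of the path, in electronic energy at B3LYP-D3(BJ)/def2-SVP in the gas phase. Now I change functional and basis set in one move. The same structures carry a barrier of 22.3 kcal/mol above the minimum at the reactant end of the path, in electronic energy at PBE0-D3(BJ)/def2-TZVP//B3LYP-D3(BJ)/def2-SVP in the gas phase. Then I keep that basis set and swap the functional. The closure now has a barrier of 24.9 kcal/mol above the minimum at the reactant end of the path, in electronic energy at ωB97X-D/def2-TZVP//B3LYP-D3(BJ)/def2-SVP in the gas phase.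

Now the two ends of the path, in the same order of levels. The step has a reaction energy that comes to -2.5 kcal/mol between the minima at the two ends of the path, in electronic energy at B3LYP-D3(BJ)/def2-SVP in the gas phase. With the next single point I get a reaction energy that comes to -8.6 kcal/mol between the minima at the two ends of the path, in electronic energy at PBE0-D3(BJ)/def2-TZVP//B3LYP-D3(BJ)/def2-SVP in the gas phase. The remaining one gives a reaction energy that comes to -9.5 kcal/mol between the minima at the two ends of the path, in electronic energy at ωB97X-D/def2-TZVP//B3LYP-D3(BJ)/def2-SVP in the gas phase.

One question is left. How far does each single point lie from the geometry's own level? I take them in the same order. For the first, in electronic energy in the gas phase, the change from B3LYP-D3(BJ)/def2-SVP to PBE0-D3(BJ)/def2-TZVP//B3LYP-D3(BJ)/def2-SVP moves the barrier, counted from the minimum at the reactant end of the path, by 0.5 kcal/mol: the two values count as about the same. For the second, in electronic energy in the gas phase, the change from B3LYP-D3(BJ)/def2-SVP to ωB97X-D/def2-TZVP//B3LYP-D3(BJ)/def2-SVP raises the barrier, counted from the minimum at the reactant end of the path, by 2.1 kcal/mol.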